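Which groups sit on or next to the reacting atoms of `[CH:9]#[N+:7][CH2-:6].COC(=O)C1=CC(=O)[CH:3]=[CH:8]C1=O>>COC(=O)C1=CC(=O)[C@@H:3]2[CH2:6][N:7]=[CH:9][C@@H:8]2C1=O`?

The step drawn here, read from left to right, is a 1,3-dipolar cycloaddition of a nitrile ylide to an alkene.

On the alkene side, C3 and C8 are two ring carbons joined by a double bond, and each bears one hydrogen. Each of them is also bonded to a ketone carbonyl carbon of the six-membered ring. The molecule is a benzoquinone with a methyl ester group. The remaining two ring carbons carry a second double bond: one of them bears a hydrogen, the other the ester group. The ester-bearing carbon is bonded to the carbonyl carbon next to C8, and the hydrogen-bearing carbon to the carbonyl carbon next to C3.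

What does the other molecule bring? It is a chain of three heavy atoms. C9 bears one hydrogen and is triply bonded to N7, and N7 is singly bonded to C6, a methylene end. N7 carries a formal positive charge and C6 a formal negative charge.

Which bonds differ between the two sides? Two bonds form, C9-C8 and C6-C3. C8-C3 drops to a single bond. Between N7 and C9, the product has a double bond in place of the triple bond.

What is the product? C3, C6, N7, C9 and C8 make up a new five-membered ring, fused to the six-membered ring. C3 and C8 are now each bonded to three carbons and one hydrogen, and each is drawn as a stereocentre. The product carries no formal charges.

The geometries come from B3LYP-D3(BJ)/def2-SVP and stay the same at both levels; by reaction energy is meant the difference between the separate, relaxed molecules of the two sides; the comparison is of electronic energies in the gas phase.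

For this step the calculation gives a reaction energy of -65.3 kcal/mol at B3LYP-D3(BJ)/def2-SVP and of -61.3 kcal/mol at B3LYP-D3(BJ)/def2-TZVP: a shift of +4.0 kcal/mol.

For this class (262 counted steps), the median shift is +4.9 kcal/mol, with eight of ten between +4.1 kcal/mol and +5.8 kcal/mol; this step, one of those counted, lies under that span.

For a further step of this class, the reaction energy at B3LYP-D3(BJ)/def2-TZVP is estimated as the one at B3LYP-D3(BJ)/def2-SVP plus 4.9 kcal/mol, give or take 0.9 kcal/mol, as far as that span reaches from the median; that margin is on the change of level alone.

This step by the rule: -65.3 kcal/mol plus 4.9 kcal/mol comes to -60.4 kcal/mol, where B3LYP-D3(BJ)/def2-TZVP gives -61.3 kcal/mol, a gap of 0.9 kcal/mol, inside the margin; since the margin is the span's longer side, a step beyond the end nearer the median can still lie inside it. B3LYP-D3(BJ)/def2-TZVP puts this step's reaction energy too high: on the same geometries ωB97M-V/def2-TZVP gives -72.8 kcal/mol.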